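`C=[CH:5][O:8][C:3](=O)[C:1](N)=O`

Note to self: redo this one from the drawing. C5 carries a methylene end through a double bond and is joined to O8. O8 links on to C3, a carbonyl carbon, and C3 is bonded straight to C1, the carbonyl carbon that bears the amide nitrogen. So two carbonyl carbons sit side by side, with the vinyl group on the far side of O8.

The step as drawn: `C=[CH:5][O:8][C:3](=O)[C:1](N)=O>>O=[C:3]=[O:8].C=[CH:5][C:1](N)=O`.

Reading the two sides against each other: C1-C5 forms, C3-C1 breaks, C5-O8 breaks, and C3-O8 rises to a double bond. C3 and O8 leave as carbon dioxide, and C5 stays on C1 with the amide group beside it. At the transition state the reacting atoms form a ring of four atoms: C1, C3, O8 and C5.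

From the structures alone, what should this cost? The forecaster reasoned that a four-centre acyl shift with loss of carbon dioxide would be costly. It argued that C3-C1 and C5-O8 would both be largely broken before C1-C5 was well developed. The forecaster expected the amide carbonyl on C1 to do little to ease this. The forecaster thought the release of carbon dioxide would lower the barrier only somewhat. On the sequence, the forecaster mistook C5-O8 for the weakest of these bonds, though C3-C1 is weaker in the reactant, and reasoned that C5-O8 would loosen first. C1-C5 should form later, as C3-C1 cleaved. The transition state should then sit roughly midway, in a central position. The forecaster expected no plateau, so the path should run in one stage.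

Now the calculation. For the energies, what follows is electronic energy at B3LYP-D3(BJ)/def2-SVP in the gas phase wherever nothing else is named, with each barrier counted from the minimum at the reactant end of the path. For the bonds, the bond orders are of Wiberg's kind, in the IAO basis.

Three bonds to watch on the path: C1-C5, C3-C1 and C5-O8. At 2% of the stretch of the path in which the bonds change the electronic energy at B3LYP-D3(BJ)/def2-SVP in the gas phase is 28.3 kcal/mol above the minimum at the reactant end of the path, with C1-C5 at 2.54 Å (bond order 0.02), C3-C1 at 1.57 Å (0.85), C5-O8 at 1.55 Å (0.86).

Where does the transition state lie? The transition state lies at 43% of the stretch of the path in which the bonds change.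

Same three bonds at the top, with C5-O8 and C3-C1 the ones to read closely. At 43% of the stretch of the path in which the bonds change the electronic energy at B3LYP-D3(BJ)/def2-SVP in the gas phase is 84.6 kcal/mol above the minimum at the reactant end of the path, with C1-C5 at 2.30 Å (bond order 0.16), C3-C1 at 1.80 Å (0.51), C5-O8 at 2.12 Å (0.23).

Now the position. The blind forecast that the transition state would be central holds: judged by how far the bond changes have come at the transition state, 45% on average (under 40% early, over 60% late), the transition state is central; the per cent of the stretch says where it lies on the way, which is another measure.

The step carries a barrier in electronic energy above the minimum at the reactant end of the path at ωB97M-V/def2-TZVP//B3LYP-D3(BJ)/def2-SVP in the gas phase that comes to 84.6 kcal/mol and a barrier in electronic energy above the minimum at the reactant end of the path at B3LYP-D3(BJ)/def2-SVP in the gas phase that comes to 84.6 kcal/mol. The blind forecast of 45.0 kcal/mol for the barrier in electronic energy above the minimum at the reactant end of the path at B3LYP-D3(BJ)/def2-SVP in the gas phase lies 39.6 kcal/mol under the calculated value.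

Do the bonds change together or one after the other? The blind forecast that C5-O8 would change before C1-C5 along the path holds: along the path C1-C5 lags behind C5-O8. Along the path C3-C1 changes before C1-C5. C5-O8 reaches half of its change at 32% of the stretch of the path in which the bonds change; C3-C1 reaches half of its change at 46% of that stretch; C1-C5 reaches half of its change at 68% of that stretch.

And the shape of the path: the blind forecast that the path would run in one stage holds: the path has a single stage.

At 43% of the stretch of the path in which the bonds change the path is not yet at its end: the energy there lies 107.0 kcal/mol above the minimum at the product end of the path. The calculation gives a reaction energy in electronic energy between the minima at the two ends of the path at B3LYP-D3(BJ)/def2-SVP in the gas phase that comes to -22.4 kcal/mol.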